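In the reaction `CC(C)C=[C:1]=[O:9].O=[C:2]=[CH:7]C(F)(F)F>>CC(C)/C=[C:1]1/[O:9][C:2](=O)[C@@H:7]1C(F)(F)F`, C7-C1 forms and C2-O9 forms, C7-C2 drops to a single bond and C1-O9 drops to a single bond. As drawn, from left to right, this step is a [2+2] cycloaddition of two ketenes to a 4-alkylidene beta-lactone (the diketene type). The left side holds two separate ketenes. In the one, `CC(C)C=[C:1]=[O:9]`, C1 is the central carbon of the cumulated unit, double-bonded to O9 on one side and on the other to a carbon that carries a hydrogen and an isopropyl group. In the other, `O=[C:2]=[CH:7]C(F)(F)F`, C2 is the central carbon, double-bonded to its unlabelled oxygen and to C7, and C7 carries a hydrogen and a trifluoromethyl group. The right side holds one molecule, `CC(C)/C=[C:1]1/[O:9][C:2](=O)[C@@H:7]1C(F)(F)F`, with a four-membered ring of three carbons and one oxygen. In this molecule O9 links C1 to C2, and C7 links C2 to C1. Outside the ring, C1 is double-bonded to the carbon with the isopropyl group. C2 is an ester carbonyl carbon, bonded to O9 and double-bonded to its unlabelled oxygen. C7 bears four different groups, C1, C2, a hydrogen and the trifluoromethyl group, and is a stereocentre, drawn with one configuration. A reaction energy is the difference between the separate, relaxed molecules of the two sides; the two levels differ in how the energy is computed, not in the structures: the geometries are those of B3LYP-D3(BJ)/def2-SVP; the energies are electronic, in the gas phase. The reaction energy of this step is -30.2 kcal/mol at B3LYP-D3(BJ)/def2-SVP, -22.1 kcal/mol at B3LYP-D3(BJ)/def2-TZVP; the shift is +8.1 kcal/mol. Within the class, over 134 counted steps, the shift has a median of +6.4 kcal/mol, eight of ten from +5.9 kcal/mol to +7.2 kcal/mol; this step is not among those counted; it lies over that span. As to a further step of the class, add 6.4 kcal/mol to its reaction energy at B3LYP-D3(BJ)/def2-SVP to estimate the one at B3LYP-D3(BJ)/def2-TZVP, with a margin of 0.8 kcal/mol, as far as that span reaches from the median; it is the shift's spread that the margin measures: how near either level comes to the true value is another matter. Worked on this step, -30.2 kcal/mol plus 6.4 kcal/mol makes -23.8 kcal/mol, where B3LYP-D3(BJ)/def2-TZVP gives -22.1 kcal/mol, 1.7 kcal/mol away, outside the margin. B3LYP-D3(BJ)/def2-TZVP puts this step's reaction energy too high: on the same geometries ωB97M-V/def2-TZVP gives -28.8 kcal/mol.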